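`FC(F)(F)c1ccc(/[CH:4]=[CH:1]\[O:7][CH2:3][CH:2]=[CH2:5])cc1`

C4 carries a benzene ring, and that ring has a trifluoromethyl group on the carbon opposite the point of attachment. C4 is double-bonded to C1, and C1 holds O7. From O7 an allyl chain runs through C3 and C2 to C5, a methylene end double-bonded to C2. The step as drawn is `FC(F)(F)c1ccc(/[CH:4]=[CH:1]\[O:7][CH2:3][CH:2]=[CH2:5])cc1>>FC(F)(F)c1ccc([C@H:4]([CH2:5][CH:2]=[CH2:3])[CH:1]=[O:7])cc1`.

The step drawn here, read from left to right, is a Claisen-type [3,3]-sigmatropic rearrangement of an allyl vinyl or allyl aryl ether, sulfide or amine.

Reading the two sides, C4-C5 forms and O7-C3 breaks. C1-O7 rises to a double bond, and so does C3-C2. C4-C1 drops to a single bond, and so does C2-C5. The product is an aldehyde, with C4 now tetrahedral and holding the aryl ring, C1 and C5. At the saddle point the six reacting atoms form a ring, set out roughly as in the boat form of cyclohexane.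

The forecaster reasoned that the conjugation between the aryl ring and the C4-C1 double bond would be partly lost on the way up. The forecaster judged that a boat would suffer eclipsing along the forming and breaking bonds. Both effects should push the barrier up. For the energy of the whole step, the forecaster reasoned that the new carbon-oxygen double bond would be much stronger than the carbon-carbon double bond it replaces. It also reasoned that the new carbon-carbon single bond would be stronger than the broken carbon-oxygen single bond. The lost conjugation should trim that gain slightly.

Now for the height of the climb. The setting, unless another is named: electronic energy, ωB97M-V/def2-TZVP//B3LYP-D3(BJ)/def2-SVP, the gas phase, with a barrier measured from the reactant at its lowest located minimum. The saddle point sits at a 35.7 kcal/mol barrier in electronic energy above the reactant at its lowest located minimum at ωB97M-V/def2-TZVP//B3LYP-D3(BJ)/def2-SVP in the gas phase. The blind forecast of 33.0 kcal/mol for the barrier in electronic energy above the reactant at its lowest located minimum at ωB97M-V/def2-TZVP//B3LYP-D3(BJ)/def2-SVP in the gas phase lies 2.7 kcal/mol under the calculated value.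

Next comes a change of method on the same structures. Keeping the structures of the saddle point and of the minima on both sides as B3LYP-D3(BJ)/def2-SVP gave them, the barrier in electronic energy above the reactant at its lowest located minimum in the gas phase is 28.7 kcal/mol at B3LYP-D3(BJ)/def2-SVP, 31.4 kcal/mol at B3LYP/6-31G(d), 36.4 kcal/mol at ωB97X-D/def2-SVP, 35.2 kcal/mol at ωB97X-D/def2-TZVP and 35.7 kcal/mol at ωB97M-V/def2-TZVP. Taking the changes one at a time, in electronic energy in the gas phase, the change from B3LYP-D3(BJ)/def2-SVP to B3LYP/6-31G(d)//B3LYP-D3(BJ)/def2-SVP raises the barrier, counted from the reactant at its lowest located minimum, by 2.7 kcal/mol. Next, in electronic energy in the gas phase, the change from B3LYP-D3(BJ)/def2-SVP to ωB97X-D/def2-SVP//B3LYP-D3(BJ)/def2-SVP raises the barrier, counted from the reactant at its lowest located minimum, by 7.7 kcal/mol. Likewise, in electronic energy in the gas phase, the change from B3LYP-D3(BJ)/def2-SVP to ωB97X-D/def2-TZVP//B3LYP-D3(BJ)/def2-SVP raises the barrier, counted from the reactant at its lowest located minimum, by 6.5 kcal/mol.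

Adding a solvent is the last change to try. At B3LYP-D3(BJ)/def2-SVP, in electronic energy, a conductor-like polarizable continuum model of acetonitrile in place of the gas phase moves the barrier, counted from the reactant at its lowest located minimum, by 0.3 kcal/mol: the two values count as about the same. With a second model of that solvent, at B3LYP-D3(BJ)/def2-SVP, in electronic energy, the SMD (solvation model based on density) continuum model of acetonitrile in place of the gas phase moves the barrier, counted from the reactant at its lowest located minimum, by 0.3 kcal/mol: the two values count as about the same. Moving to the other solvent, at B3LYP-D3(BJ)/def2-SVP, in electronic energy, a conductor-like polarizable continuum model of toluene in place of the gas phase moves the barrier, counted from the reactant at its lowest located minimum, by 0.2 kcal/mol: the two values count as about the same. With its second model, at B3LYP-D3(BJ)/def2-SVP, in electronic energy, the SMD (solvation model based on density) continuum model of toluene in place of the gas phase moves the barrier, counted from the reactant at its lowest located minimum, by 0.1 kcal/mol: the two values count as about the same.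

That leaves where the step ends up, at the aldehyde `C=CC[C@H](C=O)c1ccc(C(F)(F)F)cc1`. The step shows a reaction energy that comes to -17.2 kcal/mol in electronic energy between the minima at the two ends of the path at ωB97M-V/def2-TZVP//B3LYP-D3(BJ)/def2-SVP in the gas phase. It also shows a reaction energy that comes to -14.9 kcal/mol in electronic energy between the minima at the two ends of the path at B3LYP-D3(BJ)/def2-SVP in the gas phase. The calculation adds a reaction energy that comes to -15.7 kcal/mol in electronic energy between the reactant and the product, each at its lowest located minimum at ωB97M-V/def2-TZVP//B3LYP-D3(BJ)/def2-SVP in the gas phase. The blind forecast of -18.0 kcal/mol for the reaction energy in electronic energy between the reactant and the product, each at its lowest located minimum at ωB97M-V/def2-TZVP//B3LYP-D3(BJ)/def2-SVP in the gas phase lies 2.3 kcal/mol under the calculated value.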